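`COC(=O)[C:6]1=[C:5](C(OC)OC)[C@@H:1]2O[C@H:3]1[CH:2]=[CH:8]2`

Start with the ring alkene of this bicycle: C6 carries the methyl ester and C5, right beside it, carries the dimethyl acetal. C1 and C3 are the bridgehead carbons; each holds one hydrogen, and the oxygen bridge joins them. C1 is bonded to C5 and C3 to C6, so both substituted carbons stand next to a bridgehead. The second alkene, C2 and C8, has one hydrogen on each carbon and no other group. The reaction as drawn is `COC(=O)[C:6]1=[C:5](C(OC)OC)[C@@H:1]2O[C@H:3]1[CH:2]=[CH:8]2>>COC(=O)[c:6]1[c:5](C(OC)OC)[cH:1]o[cH:3]1.[CH:8]#[CH:2]`. As drawn, from left to right, this step is a retro-Diels-Alder loss of an alkyne from a 7-oxanorbornadiene to a furan.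

Reading the two sides against each other, C1-C8 and C3-C2 break, and the pair C2 and C8 leaves as acetylene. The ester and the acetal stay where they were, on C6 and C5, and the oxygen bridge becomes the ring oxygen of the furan. In that furan C1-C5 and C6-C3 rise to a double bond, and C5-C6 drops to a single bond.

The saddle point of this step and the minima on both sides were optimised at B3LYP-D3(BJ)/def2-SVP, and every other level here is a single point on those geometries. How high is the barrier at each level? How far apart do the levels put it? And what is the reaction energy between the separate molecules?

In this calculation, what follows is electronic energy at B3LYP-D3(BJ)/def2-SVP in the gas phase wherever nothing else is named, with each barrier counted from the reactant at its lowest located minimum. One single point keeps the functional of the geometry's level and changes the basis set. Set against B3LYP-D3(BJ)/def2-SVP, B3LYP-D3(BJ)/6-31G(d)//B3LYP-D3(BJ)/def2-SVP raises the barrier, counted from the reactant at its lowest located minimum, by 1.8 kcal/mol, both in electronic energy in the gas phase. A second one changes the functional as well. Set against B3LYP-D3(BJ)/def2-SVP, M06-2X/6-31G(d)//B3LYP-D3(BJ)/def2-SVP raises the barrier, counted from the reactant at its lowest located minimum, by 3.0 kcal/mol, both in electronic energy in the gas phase. The third keeps the basis set of the geometry's level and changes the functional. Set against B3LYP-D3(BJ)/def2-SVP, PBE0-D3(BJ)/def2-SVP//B3LYP-D3(BJ)/def2-SVP raises the barrier, counted from the reactant at its lowest located minimum, by 5.3 kcal/mol, both in electronic energy in the gas phase.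

Now the barriers themselves, as computed: on the geometries optimised at B3LYP-D3(BJ)/def2-SVP, the saddle point's and those of the minima on both sides, the barrier in electronic energy above the reactant at its lowest located minimum in the gas phase comes to 38.3 kcal/mol at B3LYP-D3(BJ)/def2-SVP, 40.0 kcal/mol at B3LYP-D3(BJ)/6-31G(d), 41.2 kcal/mol at M06-2X/6-31G(d) and 43.5 kcal/mol at PBE0-D3(BJ)/def2-SVP.

Next, the two sides as separate molecules. Going from the bicycle to the furan and acetylene, the calculation finds a reaction energy in electronic energy between the separate, relaxed molecules of the two sides at B3LYP-D3(BJ)/def2-SVP in the gas phase that comes to 16.9 kcal/mol. The first single point gives a reaction energy in electronic energy between the separate, relaxed molecules of the two sides at B3LYP-D3(BJ)/6-31G(d)//B3LYP-D3(BJ)/def2-SVP in the gas phase that comes to 20.0 kcal/mol. The second gives a reaction energy in electronic energy between the separate, relaxed molecules of the two sides at M06-2X/6-31G(d)//B3LYP-D3(BJ)/def2-SVP in the gas phase that comes to 18.7 kcal/mol. The third gives a reaction energy in electronic energy between the separate, relaxed molecules of the two sides at PBE0-D3(BJ)/def2-SVP//B3LYP-D3(BJ)/def2-SVP in the gas phase that comes to 25.8 kcal/mol.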